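Let us put on the board what the forecaster could see, and what not. It had the two drawn reactants, the product, the bonds that change, the level and the medium; it had no number from the calculation. The whole step is `Cl[C:4]#[N+:9][O-:8].CO[C:1]1=[CH:2]CCC1=O>>CO[C@:1]12C(=O)CC[C@H:2]1[O:8][N:9]=[C:4]2Cl`. To fix the names, partner A is `[O-:8][N+:9]#[C:4]Cl`, which bears C4, O8 and N9, and partner B is `CO[C:1]1=[CH:2]CCC1=O`, which bears C1 and C2. Reading the drawings: C4 carries the chlorine and is joined to N9, which carries O8. In the other molecule C1 bears the methoxy group and sits next to the ketone carbon, while C2 carries a hydrogen. C4-C1 forms and O8-C2 forms, and the five reacting atoms make up the ring at the saddle point. In the product a new five-membered ring shares the C1-C2 edge with the cyclopentanone.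

Now the reasoning from the structures alone. The forecaster reasoned that the chlorine should make C4 a sharper electrophile. It expected the carbon-carbon contact to be the shorter of the two at the saddle point, and it expected the carbon-oxygen contact to stay longer. The forecaster thought that O8 would engage only once charge had begun to build at C2. For the barrier, the forecaster argued that the substituents packed around C1 should make the approach costly. It also expected a price for joining two free molecules into one. With forming bonds in what it judged the usual range, the forecaster concluded that the saddle point would lie in the middle of the path.

We turn to the optimised geometry, and we take the carbon-carbon contact as our starting question. The saddle point shows C4-C1 measuring 2.25 Å at the transition state, to be set against C4-C1 measuring 1.52 Å at the product end of the path. On this distance, the blind forecast of 2.22 Å for C4-C1 at the transition state is 0.03 Å shorter than the calculated value and counts as a hit. The other contact comes next: the same structure has O8-C2 measuring 2.26 Å, and the finished ring has O8-C2 measuring 1.45 Å at the product end of the path. The blind forecast of 2.45 Å for O8-C2 at the transition state is 0.19 Å longer than the calculated value.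

How far have the bonds come at that point? A word on the bookkeeping: bond orders are Wiberg bond orders in the IAO basis and charges are IAO charges, at B3LYP-D3(BJ)/def2-SVP. By that count, C4-C1 stands at 26% of its change in bond order at the transition state, and O8-C2 stands at 27% of its change in bond order. Inside the two partners we find a bond order of 2.02 for C4-N9 and a bond order of 1.45 for C1-C2. As for the shape of the path, the path runs in one stage. Where along it the saddle point sits is the next question, and here the blind forecast that the transition state would be central does not hold: the transition state is early.

Before we write an energy on the board we need the convention: what follows is free energy (low modes after Grimme, 1 M) at ωB97M-V/def2-TZVP on geometries from B3LYP-D3(BJ)/def2-SVP in the gas phase wherever nothing else is named, with each barrier counted from the separated molecules. What does it cost to bend each partner into its shape at the saddle point? In the calculation, the electronic distortion energy of partner B at B3LYP-D3(BJ)/def2-SVP in the gas phase, 4.9 kcal/mol, is smaller than that of partner A, 19.4 kcal/mol. Against that cost stands an electronic interaction energy of -18.5 kcal/mol between the two distorted partners at the transition state at B3LYP-D3(BJ)/def2-SVP in the gas phase. The result at that level is a barrier in electronic energy above the separated molecules at B3LYP-D3(BJ)/def2-SVP in the gas phase that comes to 5.9 kcal/mol. The far side of the step is marked by a reaction energy in free energy (low modes after Grimme, 1 M) between the separate, relaxed molecules of the two sides at ωB97M-V/def2-TZVP//B3LYP-D3(BJ)/def2-SVP in the gas phase that comes to -36.0 kcal/mol. That leaves the quantity that was asked for, and for it we obtain a barrier in free energy (low modes after Grimme, 1 M) above the separated molecules at ωB97M-V/def2-TZVP//B3LYP-D3(BJ)/def2-SVP in the gas phase that comes to 22.5 kcal/mol. For that height, the blind forecast of 24.0 kcal/mol for the barrier in free energy (low modes after Grimme, 1 M) above the separated molecules at ωB97M-V/def2-TZVP//B3LYP-D3(BJ)/def2-SVP in the gas phase lies 1.5 kcal/mol over the calculated value and counts as a hit.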